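`CCC[C:1]#[N+:5][S-:8].C[Se][CH:9]=[CH2:7]`

A propyl chain sits on C1, and a selenium atom carrying a methyl group sits on C9, in the reaction `CCC[C:1]#[N+:5][S-:8].C[Se][CH:9]=[CH2:7]>>CCC[C:1]1=[N:5][S:8][CH2:7][C@@H:9]1[Se]C`. C1 is joined by a triple bond to N5, which bears a formal positive charge, and N5 is joined to S8, which bears a formal negative charge. C9 carries one hydrogen and is double-bonded to C7, a methylene end with two hydrogens.

Which ends of the two molecules meet? C1 and S8 are the two ends of a three-atom chain, and C9 and C7 are the two atoms of the double bond. The labels pair C1 with C9 and S8 with C7. So the carbon with the propyl chain meets the carbon with the selenium, and the sulfur end meets the methylene end.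

What ring does that make? The product holds a five-membered ring of C1, N5, S8, C7 and C9, with C9 bonded back to C1.

Which bonds change? C1-C9 and S8-C7 form in the same step. C9-C7 drops to a single bond. The triple bond C1-N5 is a double bond in the product. The nitrogen-sulfur bond is drawn single on both sides.

What becomes of the groups and the formal charges? The product as drawn carries no formal charges. The propyl chain stays on C1, now a ring carbon, and the selenium group stays on C9, the neighbouring ring atom. C9 is a stereocentre in the product, and C7 is the ring methylene, bonded to S8.

How high is the barrier to this step?

Each number in a solvent rests on single points at the gas-phase geometries, in electronic energy at B3LYP-D3(BJ)/def2-SVP, and is set against the gas phase; the barrier is counted from the complex of the two partners; up to 0.5 kcal/mol counts as about the same. The calculation gives this step a barrier of 10.2 kcal/mol in the gas phase.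

The conductor-like model raises the barrier by 2.3 kcal/mol in acetonitrile and raises it by 1.1 kcal/mol in toluene. SMD raises the barrier by 2.0 kcal/mol in acetonitrile and raises it by 1.2 kcal/mol in toluene. For each solvent the two continuum models, the conductor-like one and SMD, give barriers within 0.5 kcal/mol of each other.

Charges are IAO charges. The labelled atoms are C1, N5 and S8 of the nitrile sulfide and C9 and C7 of the vinyl group, and the bonds that change at them are C1-C9 and S8-C7, which form, C9-C7, which drops to a single bond, and C1-N5, which goes from triple to double as drawn. At the transition state the labelled atoms bear about as much charge, signs aside, as at the reactant end of the path. In every 100 steps computed alike whose labelled atoms bear about as much charge, signs aside, at the transition state, acetonitrile in the conductor-like model lowers the barrier in 48, raises it in 17 and leaves it about the same in 35: this step belongs to the 17 with the higher barrier; in SMD acetonitrile raises this step's barrier.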